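`c1coc([C:2](/[CH:5]=[CH:9]\[CH:4]=[CH2:6])=[CH2:7])n1`

An oxazole ring sits on C2 in the reaction `c1coc([C:2](/[CH:5]=[CH:9]\[CH:4]=[CH2:6])=[CH2:7])n1>>c1coc([C:2]2=[CH:5][CH:9]=[CH:4][CH2:6][CH2:7]2)n1`, and every other carbon of the reacting chain carries hydrogen alone. As drawn, from left to right, this step is a 6 pi electrocyclic ring closure. The reactant `[CH2:6]=[CH:4]/[CH:9]=[CH:5]\[C:2](=[CH2:7])c1ncco1` is an open-chain triene with six carbons in a row: C7, C2, C5, C9, C4, C6. Its three double bonds join C7 to C2, C5 to C9 and C4 to C6, and single bonds join C2 to C5 and C9 to C4. The oxazole is bonded to C2 through its ring carbon between oxygen and nitrogen. C7 and C6 are the two methylene ends, each with two hydrogens. C5, C9 and C4 each bear one hydrogen, and C2 bears none. At the central double bond, C2 and C4 stand on the same side as drawn. One bond forms, C6-C7, between the two methylene ends, and it closes the chain into a six-membered ring. C6-C4 drops to a single bond, and so do C9-C5 and C2-C7. C5-C2 rises to a double bond, and so does C4-C9. The oxazole ring is drawn alike on both sides of the reaction. The product `[CH:9]1=[CH:4][CH2:6][CH2:7][C:2](c2ncco2)=[CH:5]1` is a cyclohexadiene with a new ring of six carbons, in which C6 and C7 are adjacent methylene carbons and C2, bearing the oxazole, is now an alkene carbon bonded to C7. Gas phase, electronic energies, barriers from the reactant at its lowest located minimum; the geometries come from B3LYP-D3(BJ)/def2-SVP. +0.1 kcal/mol: by so much this step's barrier moves from M06-2X/def2-TZVP, 26.6 kcal/mol, to ωB97M-V/def2-TZVP, 26.7 kcal/mol. For that change the class's median is -0.4 kcal/mol over 171 steps computed alike; eight of ten lie between -1.0 kcal/mol and +0.2 kcal/mol; this step lies inside that span. The class's median move, -0.4 kcal/mol, is small: what counts on a next step of this class computed alike is the allowance: the barrier at M06-2X/def2-TZVP with the median added came within 0.6 kcal/mol of the barrier at ωB97M-V/def2-TZVP in eight of ten or more of these steps. For this step the sum is 26.2 kcal/mol and the barrier at ωB97M-V/def2-TZVP 26.7 kcal/mol: 0.5 kcal/mol apart, within the allowance.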